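The groups at the reacting atoms stand in the structures of the step: `C[c:1]1[cH:7][cH:8]c(=O)o[cH:9]1.CO[C:5]#[C:4]C>>CO[C:5]1=[C:4](C)[C@H:9]2OC(=O)[C@@H:8]1[CH:7]=[C:1]2C`. As drawn, from left to right, this step is a Diels-Alder reaction of a 2-pyrone with an alkyne. In the pyrone, C9 carries one hydrogen and is bonded to the ring oxygen, and its other ring neighbour, C1, carries a methyl group. C8 also carries one hydrogen; its ring neighbours are the carbonyl carbon of the lactone and C7, which carries one hydrogen as well. Apart from the carbonyl oxygen, the methyl group on C1 is the one substituent on the ring. On the alkyne, C5 bears a methoxy group through its oxygen and C4 bears a methyl group, so each alkyne carbon has one substituent and neither has a hydrogen.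

The partners are joined at four atoms: C8 meets C5, and C9 meets C4. The carbon with the methoxy group thus becomes bonded to the ring carbon beside the carbonyl carbon, and the carbon with the methyl group to the ring carbon beside the ring oxygen. Two bonds form, C8-C5 and C9-C4, and no bond breaks. Within the pyrone, C7-C1 rises to a double bond, while C8-C7 drops to a single bond and C1-C9 drops to a single bond. The triple bond C5-C4 drops to a double bond. The ring oxygen and the carbonyl group stay as drawn, and the lactone survives in the product. There, C8 and C9 are the bridgeheads, and each holds four single bonds, one of them to hydrogen. Three bridges of two atoms each link them: C5-C4 with its methoxy and methyl groups, C7-C1 with the methyl group on C1, and the lactone bridge of ring oxygen and carbonyl carbon. Any two of the three bridges, with the two bridgeheads, make up a six-membered ring.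

How far a bond has come means the share that it has made of its change in Wiberg bond order between the path's two ends; energies are electronic, at B3LYP-D3(BJ)/def2-SVP, in the gas phase, counted from the complex of the two partners. 28.1 kcal/mol up to the saddle point, -35.7 kcal/mol from end to end of the path. At the saddle point C8-C5 measures 2.26 Å (bond order 0.28) and C9-C4 measures 2.24 Å (bond order 0.31). There the two forming bonds have come 31% of their way on the mean; in its class, 157 steps computed alike, the median is 33% and eight of ten lie between 31% and 35%: this step lies at the lower edge of that span, within a point of its end. Cut in two at their median reaction energy, -31.9 kcal/mol, these steps part so: the more downhill half has its saddle points at a median of 32%, the other half at 34%: in this class the bonds have come less far at the saddle points of the more downhill steps; this step is of the more downhill half. Taken class by class, 154 classes computed alike: the classes' saddle points lie at a median of 26% in the third with the most downhill median reaction energies (-108.0 kcal/mol to -35.0 kcal/mol), 39% in the middle third, 51% in the third at the uphill end (-10.0 kcal/mol to +38.3 kcal/mol); this step's class, at -31.9 kcal/mol, belongs to the middle third; for related steps textbooks know this direction, the more downhill the earlier the saddle point, as the Hammond postulate. In this step's class the bonds have come within 2 points of the class's median in eight of ten or more of the steps: so much to allow for on a next step of the class; less far the more downhill that next step is.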